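How much does the barrier of this step depend on the level of theory?

Let us take it slowly and start from the structures: `CC(=O)/[CH:7]=[N+:1](\C)[CH2-:2].C/[CH:9]=[CH:6]\OC(F)(F)F>>CC(=O)[C@H:7]1[N:1](C)[CH2:2][C@@H:9](C)[C@H:6]1OC(F)(F)F`. The bonds to be made are C7-C6 and C2-C9, and the double bonds C6-C9 and N1-C7 drop to single bonds; the drawing shows no bond that breaks outright. The step drawn here, read from left to right, is a 1,3-dipolar cycloaddition of an azomethine ylide to an alkene. C6 carries the trifluoromethoxy group, C9 carries the methyl group and C7 carries the acetyl group. The ring of the drawn product has five members, one of them nitrogen.

The saddle point has the endo shape, with the carbonyl of the acetyl group s-cis to the reacting double bond N1-C7. It and the minima on both sides were optimised at B3LYP-D3(BJ)/def2-SVP, and every other level we meet is a single point on those geometries. Two questions are open. How high is the barrier at each level? And how far does each value lie from the value at the level of the geometry?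

The level is B3LYP-D3(BJ)/def2-SVP in the gas phase, the energies are given in electronic energy and a barrier is counted from the separated molecules, unless something else is named. The calculation gives a barrier of 2.4 kcal/mol above the separated molecules, in electronic energy at B3LYP-D3(BJ)/def2-SVP in the gas phase. For the whole step it finds a reaction energy that comes to -52.6 kcal/mol between the separate, relaxed molecules of the two sides, in electronic energy at B3LYP-D3(BJ)/def2-SVP in the gas phase.

Keep those two values in mind, and turn to the next level. How high is the saddle point there? Here the calculation has a barrier of 1.8 kcal/mol above the separated molecules, in electronic energy at B3LYP-D3(BJ)/6-31G(d)//B3LYP-D3(BJ)/def2-SVP in the gas phase. The same saddle point carries a barrier of 9.7 kcal/mol above the complex of the two partners, in electronic energy at B3LYP-D3(BJ)/6-31G(d)//B3LYP-D3(BJ)/def2-SVP in the gas phase. Keep basis-set superposition in mind: with a double-zeta basis, partners that sit close use each other's basis functions, so the complex and the saddle point both come out a few kcal/mol too low relative to the separated molecules. Now set this beside our starting value: from B3LYP-D3(BJ)/def2-SVP to B3LYP-D3(BJ)/6-31G(d)//B3LYP-D3(BJ)/def2-SVP the barrier, counted from the separated molecules, moves by 0.6 kcal/mol: the two values count as about the same; both barriers are in electronic energy in the gas phase. The whole step shows a reaction energy that comes to -54.6 kcal/mol between the separate, relaxed molecules of the two sides, in electronic energy at B3LYP-D3(BJ)/6-31G(d)//B3LYP-D3(BJ)/def2-SVP in the gas phase.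

Then comes a further level, and we ask the same two questions of it. The saddle point has a barrier of 3.0 kcal/mol above the separated molecules, in electronic energy at M06-2X/6-31G(d)//B3LYP-D3(BJ)/def2-SVP in the gas phase. The whole step shows a reaction energy that comes to -62.7 kcal/mol between the separate, relaxed molecules of the two sides, in electronic energy at M06-2X/6-31G(d)//B3LYP-D3(BJ)/def2-SVP in the gas phase. As for the distance from our starting value, from B3LYP-D3(BJ)/def2-SVP to M06-2X/6-31G(d)//B3LYP-D3(BJ)/def2-SVP the barrier, counted from the separated molecules, moves by 0.6 kcal/mol: the two values count as about the same; both barriers are in electronic energy in the gas phase.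

That leaves the remaining level on our list. What does it say of the saddle point? The calculation gives a barrier of 1.6 kcal/mol above the separated molecules, in electronic energy at PBE0-D3(BJ)/def2-SVP//B3LYP-D3(BJ)/def2-SVP in the gas phase. From the complex, the count is a barrier of 8.5 kcal/mol above the complex of the two partners, in electronic energy at PBE0-D3(BJ)/def2-SVP//B3LYP-D3(BJ)/def2-SVP in the gas phase. The whole step shows a reaction energy that comes to -61.7 kcal/mol between the separate, relaxed molecules of the two sides, in electronic energy at PBE0-D3(BJ)/def2-SVP//B3LYP-D3(BJ)/def2-SVP in the gas phase. One last look at our starting value: from B3LYP-D3(BJ)/def2-SVP to PBE0-D3(BJ)/def2-SVP//B3LYP-D3(BJ)/def2-SVP the barrier, counted from the separated molecules, moves by 0.8 kcal/mol: the two values count as about the same; both barriers are in electronic energy in the gas phase.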